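On seeing the structures, the forecaster thought of a ring of four reacting atoms as the frame in which everything would have to happen. The reactant is `C[CH:6]([C:3]#N)[C:7](C)(N)[OH:4]`. The products are `C/[CH:6]=[C:7](/C)N` and `N#[C:3][OH:4]`.

What do the drawn structures require? In the reactant the hydroxyl oxygen O4 sits on C7, which also bears an amino group and a methyl group. The neighbouring carbon C6 bears the cyano group through C3. In the products O4 is bonded to C3. So O4-C3 forms, C6-C3 breaks and C7-O4 breaks. C7-C6 rises to a double bond in the product that keeps the amino group.

How high would the barrier be? The forecaster reasoned that an exchange of two single bonds inside so small a ring should be electronically unfavourable and should cost a great deal of energy. It reasoned that the amino group on C7 could steady positive charge there, and that this help should bring the barrier below that of an unassisted elimination of the same kind. The forecaster expected the cyano carbon to accept the oxygen as it left C7.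

What lengths would the changing bonds have? The forecaster expected C7-O4 to be stretched strongly, because it pictured C7 as taking on the character of an iminium centre. It expected O4-C3 to be partly made and clearly above its final value in the product.

Where would the transition state lie? The forecaster judged that it would be late, because it thought that the carbon-oxygen bond would be largely broken and that the products would lie above the reactant in energy.

Bond orders (Wiberg, IAO basis) and IAO charges are ours, at B3LYP-D3(BJ)/def2-SVP on the geometries of the RGD1 data set. The saddle point and the energies are that set's own: electronic energies at B3LYP-D3/TZVP in the gas phase, each side as the set optimised it, each molecule on its own. The set assigned the saddle point to this reaction with a trained classifier, and it reports no path followed from it at a DFT level.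

How long is the oxygen's old bond at the saddle point? The optimised structure has a C7-O4 distance of 2.14 Å at the transition state. On this length, the forecast of 2.20 Å for C7-O4 is 0.06 Å longer than the calculated value and counts as a hit.

And the new bond from oxygen to the cyano carbon? Here the geometry shows an O4-C3 distance of 1.66 Å. The forecast of 1.75 Å for O4-C3 is 0.09 Å longer than the calculated value and counts as a hit.

What of the third bond of the ring? The carbon-carbon bond to the cyano group appears with a C6-C3 distance of 1.55 Å, and its bond order can be set against that of the oxygen's old bond: the bond order of C7-O4 at the transition state, 0.24, is smaller than that of C6-C3, 0.87.

How far has each bond come? In shares of the change in bond order, C7-O4 has made 74% of its change in bond order at the transition state, and O4-C3 has made 47% of its change in bond order. For the carbon-carbon bond, C6-C3 has made 15% of its change in bond order. Two comparisons go with these shares: C7-O4 is further along than C6-C3 at the transition state, and O4-C3 is further along than C6-C3 at the transition state. The bond between C7 and C6 carries a C7-C6 bond order of 1.03 at the transition state.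

What does that make of the saddle point as a whole? On average the three forming and breaking bonds stand at 46% of their change in bond order. As to its position, the blind forecast that the transition state would be late does not hold: this is a central transition state.

Where do the two products stand in energy? The calculation gives a reaction energy of 32.4 kcal/mol. The way back has a reverse barrier of 26.1 kcal/mol above the separate products.

How high is the climb in the forward direction? The data set's energies yield a barrier above the reactant that comes to 58.5 kcal/mol. For this height, the blind forecast of 70.0 kcal/mol for the barrier lies 11.5 kcal/mol over the calculated value.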